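The reactant `CC[C@@H:8]([OH:6])[CH2:3][C:9]#[N:1]` carries a hydroxyl group and an ethyl group on C8. Next to C8 stands the methylene carbon C3, and C3 bears the cyano group, whose carbon is C9 and whose nitrogen is N1. The products are `CCC=O` and `C=C=N`, so one molecule is cut into two. The labelled reaction is `CC[C@@H:8]([OH:6])[CH2:3][C:9]#[N:1]>>CC[CH:8]=[O:6].[NH:1]=[C:9]=[CH2:3]`. Six bonds change in this step. N1-H6 forms. O6-H6 breaks. C8-C3 breaks. In addition, C8-O6 rises to a double bond, C3-C9 rises to a double bond, and the triple bond C9-N1 drops to a double bond. The atoms H6, O6, C8, C3, C9 and N1 make up a ring of six atoms at the transition state, and every changing bond lies on that ring.

What would one expect from these structures alone? The forecaster pictured a cyclic shift of electrons around the ring. It reasoned that nothing would have to become ionic in the gas phase, so it expected a single event through one transition state. The forecaster judged the cyano group to be a poor acceptor of the hydrogen and the cumulated product to be high in energy. The reaction should therefore cost energy, and the forecaster inferred that the saddle would lie toward the product side. On the transfer of H6, the forecaster argued that the hydrogen would have to leave a firmly bound hydroxyl group for a weakly basic nitrogen. It therefore expected the bond to oxygen to stretch before the bond to nitrogen is established. The forecaster thought that a rigid ring, the stretching of several bonds and the linear cyano group should make the climb a costly one.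

Two conventions are needed for the walk along the path: the bond orders are of Wiberg's kind, in the IAO basis, and barriers are counted from the minimum at the reactant end of the path; unless something else is named they are given in electronic energy, in the gas phase, at B3LYP-D3(BJ)/def2-SVP. The place to look on the way up is the position of H6 between its two partners, along with the carbon-carbon distance across the ring. 49% into the stretch of the path in which the bonds change, the electronic energy at B3LYP-D3(BJ)/def2-SVP in the gas phase stands at 34.7 kcal/mol above the minimum at the reactant end of the path; N1-H6 is 1.57 Å long (bond order 0.16), O6-H6 is 1.02 Å long (0.69), C8-C3 is 2.11 Å long (0.63). Where does the top of the path lie? The transition state lies at 67% of the stretch of the path in which the bonds change. On its position, the blind forecast that the transition state would be late holds: judged by how far the bond changes have come, the transition state is late. For H6 at that point, O6-H6 and N1-H6 are about equally far along at the transition state. On the sequence, the blind forecast that O6-H6 would change before N1-H6 along the path stays open: the calculation does not settle it.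

The height of the saddle is the next question. The calculation gives a 43.7 kcal/mol barrier in electronic energy above the minimum at the reactant end of the path at B3LYP-D3(BJ)/def2-SVP in the gas phase. On the same geometries, the calculation gives a 51.2 kcal/mol barrier in electronic energy above the minimum at the reactant end of the path at ωB97M-V/def2-TZVP//B3LYP-D3(BJ)/def2-SVP in the gas phase. As for the estimate, the blind forecast of 50.0 kcal/mol for the barrier in electronic energy above the minimum at the reactant end of the path at B3LYP-D3(BJ)/def2-SVP in the gas phase came out 6.3 kcal/mol too high.

Beyond the saddle, what remains to inspect is the separation of the two fragments and the seat of H6 on nitrogen. 98% into the stretch of the path in which the bonds change, the electronic energy at B3LYP-D3(BJ)/def2-SVP in the gas phase stands at 36.3 kcal/mol above the minimum at the reactant end of the path; N1-H6 is 1.05 Å long (bond order 0.78), O6-H6 is 1.79 Å long (0.08), C8-C3 is 2.58 Å long (0.10). As to the course of the whole path, the blind forecast that the path would run in one stage holds: the path runs in one stage.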